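Which bonds have to be made and broken in `CC(C)(C)[C:4]1=[C:2](c2cccnc2)[C:6](=[O:1])[C:3](=[O:7])[O:5]1>>CC(C)(C)[C:4]([C:2](c1cccnc1)=[C:6]=[O:1])=[O:5].[C-:3]#[O+:7]`? O5-C3 and C3-C6 break, and no two atoms that stand apart on the left are joined to each other on the right.

As drawn, from left to right, this step is a loss of carbon monoxide from a furan-2,3-dione to an alpha-oxoketene.

What is the starting molecule? It is `CC(C)(C)[C:4]1=[C:2](c2cccnc2)[C:6](=[O:1])[C:3](=[O:7])[O:5]1`, a neutral compound whose five-membered ring holds four carbons and one oxygen. C3 carries the carbonyl oxygen O7 and is held in the ring by the two bonds that break.

What does C3 become? It leaves with O7 as carbon monoxide, `[C-:3]#[O+:7]`, a molecule of two atoms. C3-O7, drawn double in the ring, is drawn triple here. The drawing places a formal minus charge on C3 and a formal plus charge on O7, while the reactant and the other product carry no formal charges.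

What becomes of the remaining atoms? With C3 gone the ring is open, and they make up the chain `CC(C)(C)[C:4](=[O:5])[C:2](=[C:6]=[O:1])c1cccnc1`. O5-C4, a single bond in the ring, rises to a double bond, and C4 is now a ketone carbon. C2-C4 drops to a single bond. C6-C2 rises to a double bond, and C6 ends as the central carbon of the ketene group.

What sits at these atoms? C4 bears a tert-butyl group. C2 bears a pyridine ring, attached through the ring carbon two bonds from its nitrogen.

In this class one molecule becomes two; a single level serves throughout, B3LYP-D3(BJ)/def2-SVP in the gas phase, for geometries and harmonic frequencies too; both reaction energies are differences between the separate, relaxed molecules of the two sides, product side less reactant side. The electronic reaction energy of this step, 22.4 kcal/mol, becomes 18.3 kcal/mol with zero-point energy: the correction amounts to -4.1 kcal/mol.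

Every vibration keeps some energy even at absolute zero, its zero-point energy; one molecule ends as two, so some vibrations have turned into free motion, and the product side holds less zero-point energy. Over 8,144 computed steps of every class in which one molecule becomes two (up to 24 non-hydrogen atoms), the middle one of the corrections is -3.8 kcal/mol; four in five stay between -5.0 kcal/mol and -2.4 kcal/mol; without a class to go by, the estimate is the electronic reaction energy less 3.8 kcal/mol, give or take 1.4 kcal/mol.

For the 350 steps counted in this class alone the correction has a median of -4.3 kcal/mol and spans -4.5 kcal/mol to -3.9 kcal/mol in four cases of five; this step lies inside that range. To estimate the reaction energy with zero-point energy of a further step of this class, take 4.3 kcal/mol off its electronic reaction energy and allow 0.4 kcal/mol, as far as that range reaches from the median; both margins are on the correction between the two kinds of energy, neither on the level's own error.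

For this step the coarser estimate is 18.6 kcal/mol, the computed value 18.3 kcal/mol: 0.3 kcal/mol away, inside the coarser rule's margin of 1.4 kcal/mol. The class's rule, worked likewise: 22.4 kcal/mol less 4.3 kcal/mol gives 18.1 kcal/mol, 0.2 kcal/mol from the computed 18.3 kcal/mol, inside the class's margin of 0.4 kcal/mol; on this step the class's rule is the closer of the two.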